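Bonds to make and break in `FC(F)(F)[C:8]#[N+:9][O-:6].CN(C)C(=O)[C:4]#[N:3]>>CN(C)C(=O)[c:4]1[o:6][n:9][c:8](C(F)(F)F)[n:3]1`, by label: C8-N3 forms, O6-C4 forms, and no atom pair drawn as bonded on the left comes apart on the right.

The step drawn here, read from left to right, is a 1,3-dipolar cycloaddition of a nitrile oxide to a nitrile.

The nitrile oxide is `[O-:6][N+:9]#[C:8]C(F)(F)F`, a chain of three reacting atoms: C8 is triple-bonded to N9, and N9 is single-bonded to O6. The formal charges sit on that chain, plus on N9 and minus on O6. C8 carries the trifluoromethyl group, with its three fluorines on the carbon attached to C8. O6 is the terminal atom at the other end and carries nothing else.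

The nitrile is `CN(C)C(=O)[C:4]#[N:3]`, with C4 triple-bonded to a terminal N3. C4 carries the dimethylamide group through the carbonyl carbon, so the carbonyl stands directly on the cyano group, and the two methyl groups are both on the amide nitrogen.

The pairing of the ends: C8, the carbon end of the chain, bonds to N3, the nitrogen end of the cyano group. O6, the oxygen end, bonds to C4. At the saddle point the reacting atoms C8, N9, O6, C4 and N3 form a ring of five atoms. C8-N9 and N3-C4 are triple on the left and no longer triple on the right. O6 keeps N9 as its neighbour.

The product is `CN(C)C(=O)[c:4]1[n:3][c:8](C(F)(F)F)[n:9][o:6]1`. New in it is a five-membered ring running C4, O6, N9, C8, N3, with the trifluoromethyl group on C8, the dimethylamide group on C4, and no formal charges.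

Both barriers count from the separated molecules, at B3LYP-D3(BJ)/def2-SVP in the gas phase, with geometries and harmonic frequencies of that level; in this class two molecules meet at the saddle point. Added here is the change in zero-point energy, the energy that a molecule's vibrations keep even at absolute zero. 8.6 kcal/mol in electronic energy, 9.0 kcal/mol with zero-point energy: a correction of +0.4 kcal/mol. Four in five of 56 counted reactions of the class show a correction from +0.4 kcal/mol to +1.2 kcal/mol, median +0.7 kcal/mol. For a further reaction of the class: its electronic barrier plus 0.7 kcal/mol, margin 0.5 kcal/mol: enough in at least four of five counted reactions. Here: 8.6 kcal/mol plus 0.7 kcal/mol makes 9.3 kcal/mol, against 9.0 kcal/mol computed: 0.3 kcal/mol apart, inside the margin.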